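The one bond that has to be made in `C[C:7]#[N+:2][C-:3](F)[CH:6]=[CH2:4]>>C[C:7]1=[N:2][C:3](F)=[CH:6][CH2:4]1` is C7-C4, and no link between two atoms is lost outright.

The step drawn here, read from left to right, is a 1,5-electrocyclisation of a C-vinyl nitrile ylide.

On the left stands an open chain that carries two formal charges, the positive one on N2 and the negative one on C3. One end of this chain is C7, the nitrile carbon, which bears a methyl group. The other end is C4, a methylene end with two hydrogens, and the neighbouring vinyl carbon C6 bears one hydrogen. C3 bears a fluorine atom. On the right stands a neutral five-membered ring with no formal charges, closed by the new bond C7-C4. C3-C6 rises to a double bond, and C6-C4 drops to a single bond. The carbon-nitrogen triple bond of the open chain is drawn as a double bond in the ring. C4 is now a ring methylene group, and C7 is a ring carbon that still bears its methyl group.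

For both reaction energies the reactant side's energy is taken off the product side's: a difference between the reactant and the product, each at its lowest located minimum; in this class one molecule becomes another; energies, geometries and harmonic frequencies alike come from B3LYP-D3(BJ)/def2-SVP, gas phase; 298.15 K, every species an ideal gas at 1 atm. This step's reaction energy is -45.0 kcal/mol in electronic energy and -41.4 kcal/mol in free energy: a correction of +3.6 kcal/mol. Zero-point energy and thermal enthalpy give +1.1 kcal/mol of the correction, the entropy term +2.5 kcal/mol. Over all 14,077 computed steps in which one molecule becomes another, whatever their class, none larger than 26 non-hydrogen atoms, 0.0 kcal/mol is the median correction, and from -1.7 kcal/mol to +2.8 kcal/mol lie four in five; without a class to go by, the estimate is the electronic reaction energy itself, give or take 2.8 kcal/mol. For the 99 steps counted in this class alone the correction has a median of +3.4 kcal/mol and spans +2.6 kcal/mol to +4.0 kcal/mol in four cases of five; this step lies inside that range. The class's rule gives a further step's reaction energy in free energy as its electronic reaction energy plus 3.4 kcal/mol, give or take 0.8 kcal/mol, that range's farthest reach from its median; a margin here is on the correction alone, not on the reaction energy's own accuracy. Here the rule by the count of molecules leaves -45.0 kcal/mol as it stands, and the calculation gives -41.4 kcal/mol: a gap of 3.6 kcal/mol, outside that rule's margin of 2.8 kcal/mol. With the class known, -45.0 kcal/mol plus 3.4 kcal/mol comes to -41.6 kcal/mol, which leaves 0.2 kcal/mol to the computed -41.4 kcal/mol, inside the class's margin of 0.8 kcal/mol; here the class's rule comes nearer. This step's electronic reaction energy is better taken from ωB97M-V/def2-TZVP, which on the same geometries gives -53.9 kcal/mol.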